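The groups on the reacting atoms can be read from the drawing `[H]/N=[C:3](/N)[CH2:9][C@@H:1](N)[O:8]C>>[H]/N=[C:3](/N)[C@@H:1](N)[CH2:9][O:8]C`: C1 carries an amino group and the methoxy oxygen O8, and it is joined to the methylene carbon C9, which bears the amidine carbon C3. On the product side, C3 sits on C1, O8 sits on C9, and the amino group stays on C1. Two bonds form, C1-C3 and C9-O8, and two break, C9-C3 and C1-O8. C1 and C9 stay joined, and the amidine carbon and the methoxy oxygen trade places across these two carbons. The reacting atoms C1, C3, C9 and O8 form a ring of four atoms at the transition state.

From the structures, the forecaster pictured both groups bridging C1 and C9 at the same time. The forecaster reasoned that such a crossing exchange would have no low-energy pathway open to it, and that the barrier would depend on how well each group could bridge. It reasoned that a lone pair on O8 should let the oxygen bridge reasonably well. The forecaster judged the amidine carbon to be a poorer bridging group, since its shift would need a carbocation-like acceptor. The forecaster reasoned that nothing in the overall energy balance would pull the barrier down. Both forming bonds were expected to be still long at the transition state, with C9-O8 somewhat shorter than C1-C3. The forecaster argued that lone-pair-assisted bridging would run ahead of the carbon shift, and that C9-O8 would be further along than C1-C3.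

The optimised saddle point has C1-C3 at 2.19 Å and C9-O8 at 2.00 Å and C9-C3 at 1.94 Å and C1-O8 at 2.36 Å at the transition state. On the carbon-carbon side, the forecast of 2.15 Å for C1-C3 is 0.04 Å shorter than the calculated value and counts as a hit. The forecast of 2.00 Å for C9-O8 is exactly the calculated value and counts as a hit. The forming bonds end at C1-C3 measuring 1.53 Å at the product end of the path and C9-O8 measuring 1.41 Å. The breaking bonds start from C9-C3 measuring 1.52 Å at the reactant end of the path and C1-O8 measuring 1.42 Å.

How far has each bond come? Bond orders are Wiberg bond orders in the IAO basis and charges are IAO charges, at B3LYP-D3(BJ)/def2-SVP. C1-C3 has made 25% of its change in bond order at the transition state, and C9-O8 has made 29% of its change in bond order. Concerning the two new bonds side by side, the blind forecast that C9-O8 would be further along than C1-C3 at the transition state does not hold: at the transition state, C9-O8 and C1-C3 are about equally far along. Among the breaking bonds, C9-C3 has made 56% of its change in bond order at the transition state, and C1-O8 has made 88% of its change in bond order. Along the path C1-C3 lags behind C1-O8. On average the four forming and breaking bonds stand at 49% of their change in bond order at the transition state, and this is a central transition state. The path runs in one stage, with a synchronicity of 0.70 at the transition state.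

How much charge does O8 carry in this exchange? The calculation has -0.41 e on O8 at the reactant end of the path, then -0.66 e on O8 at the transition state.

How high is the saddle point? Unless something else is named, an energy here is an electronic energy at ωB97M-V/def2-TZVP on geometries from B3LYP-D3(BJ)/def2-SVP in the gas phase, and a barrier is counted from the minimum at the reactant end of the path. For this step the calculation gives a barrier in electronic energy above the minimum at the reactant end of the path at ωB97M-V/def2-TZVP//B3LYP-D3(BJ)/def2-SVP in the gas phase that comes to 99.4 kcal/mol. The blind forecast of 60.0 kcal/mol for the barrier in electronic energy above the minimum at the reactant end of the path at ωB97M-V/def2-TZVP//B3LYP-D3(BJ)/def2-SVP in the gas phase lies 39.4 kcal/mol under the calculated value. The step ends with a 5.9 kcal/mol reaction energy in electronic energy between the minima at the two ends of the path at ωB97M-V/def2-TZVP//B3LYP-D3(BJ)/def2-SVP in the gas phase.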